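`O=S(=O)(N)c1sc(nn1)NS(=O)(c1cc(Br)[c:7]([cH:1]c1)[NH:3][C:2]([CH3:4])=[O:6])=O`

Around the moving bond sit a methyl group, C4, and the carbonyl oxygen O6 on C2, and on N3 the hydrogen H3 and an aromatic ring joined through C7. Here is the molecule: `O=S(=O)(N)c1sc(nn1)NS(=O)(c1cc(Br)[c:7]([cH:1]c1)[NH:3][C:2]([CH3:4])=[O:6])=O` The moving part is C2-N3. What happens here is a rotation about the carbon-nitrogen bond in an N-aryl amide. Bromine sits on the ring carbon beside C7, and a sulfonyl group leading on to another ring sits opposite C7 across the aromatic ring. At the start C7 stands on the side of O6, and at the end H3 does. Behind both energies and geometries stands OrbMol v2, which is a neural network potential.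

The forecaster had the kind of step, the drawing and a short note on the start, and no number. It took the start for the usual secondary amide arrangement, with the ring able to stay nearly coplanar with the amide, H3 leaning toward the ortho bromine in a weak contact, and the hydrogen on C1 sitting near O6 in a mild attractive contact, and it judged this form clearly the lower one. At the end it pictured the aryl group beside the methyl C4, a clash that forced the ring out of the amide plane, cost the overlap between N3 and the ring, and gave up both contacts. A plain anilide paid a little for this change, it reasoned, and the ortho bromine added to the bill. For the barrier it looked at the overlap between the nitrogen lone pair and the carbonyl, which broke on turning, and it argued that the aryl group and the para sulfonamide already drew on that pair, leaving a weaker partial double bond than in an alkyl amide. Against that it weighed the extra stabilisation of the start, and it judged that the ortho bromine did little to destabilise the twisted saddle point. At the transition state it saw C2-N3 losing its double-bond character and stretching, with N3 pyramidal.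

Now for the calculation. Numbers mean gas-phase electronic energy, measured from the starting minimum. The computation finds a 14.9 kcal/mol barrier. The barrier comes from a single initial conformer. For the barrier the forecast was 16.0 kcal/mol, 1.1 kcal/mol too high. The end lies 4.8 kcal/mol above the start, and the profile gives 10.1 kcal/mol for the reverse step. On end minus start the forecaster offered 4.5 kcal/mol, which is 0.3 kcal/mol too low. OrbMol v2 mimics ωB97M-V/def2-TZVPD.

Next, the geometry. C2-N3 passes from 1.38 Å through 1.45 Å at the saddle to 1.39 Å. The forecast of 1.43 Å for the axis at the saddle point ended up 0.02 Å too short. The sum of the three bond angles at N3 goes from 360° at the start to about 350° at the saddle point and to 359° at the end. Torsions go in my notes next. At the start the torsion O6-C2-N3-H3 is about 180°, at the transition state 72°, at the end about 10°. The torsion O6-C2-N3-C7 reads -70° at the saddle, against about 0° at the start and about 180° at the end. At the transition state C7 and H3 straddle the carbonyl plane and lean toward O6. Then the bonds on the far side of C2. C2-O6 passes from 1.21 Å at the start to 1.20 Å at the saddle and to 1.21 Å at the end. C2-C4 is 1.51 Å at the start, 1.50 Å at the saddle point and 1.51 Å at the end. Last, the aromatic ring. A turn about N3-C7 comes with the motion. The tilt about N3-C7, counted from flat, is about 0° at the start, about 20° at the transition state and about 45° at the end. Only one of the two ways over the top was computed.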